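In `C[C:9](=O)[NH2:4].C/[N:6]=[CH:8]\C>>C[N:6]([CH:8](C)[C:9](C)=O)[NH2:4]`, the bonds to make are C8-C9 and N6-N4, and the bond to break is C9-N4. This step is classed by the bonds that change in it: a carbon-carbon bond forms, a nitrogen-nitrogen bond forms, a carbon-nitrogen bond breaks and a carbon-nitrogen double bond becomes a single bond; the other members are steps that start from two molecules, taken from a public data set and computed anew, that share this pattern. Membership goes by the changing bonds and by which of them share an atom, not by what else the molecules bear; the largest member has 10 non-hydrogen atoms. What do you have on the left? One molecule is acetamide: C9 is a carbonyl carbon that bears a methyl group, the oxygen and the amino nitrogen N4, and N4 carries two hydrogens. The other is an imine: C8 bears a methyl group and one hydrogen and is double-bonded to N6, and N6 bears a methyl group. Where do the reacting atoms meet? At the saddle point C8, C9, N4 and N6 form a ring of four atoms. And what is new in the product? C9 is now a ketone carbon, bonded to C8 where it held N4. C8-N6 drops to a single bond, and C8 now bears its methyl group, its hydrogen, C9 and N6. N6 now carries three groups: its methyl group, C8 and the amino group of N4. The two barriers are taken from the separated molecules; one level serves throughout, B3LYP-D3(BJ)/def2-SVP in the gas phase, for geometries and harmonic frequencies too; in this class two molecules meet at the saddle point. The energy that vibrations keep at absolute zero, the zero-point energy, differs between starting point and saddle point: that difference is added to the electronic barrier. This step's barrier: 73.7 kcal/mol in electronic energy, 74.9 kcal/mol with zero-point energy; the correction is +1.2 kcal/mol. Among 44 steps of this class the correction runs from 0.0 kcal/mol to +1.3 kcal/mol in four cases of five, with +0.7 kcal/mol as its median; the step told here lies inside that range. For a further step of the class: its electronic barrier plus 0.7 kcal/mol, margin 0.7 kcal/mol: enough in at least four of five counted steps. 73.7 kcal/mol plus 0.7 kcal/mol makes 74.4 kcal/mol; computed: 74.9 kcal/mol; the gap, 0.5 kcal/mol, lies inside the margin.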